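`C[S@@+:8]([CH2-:5])[CH2:7][CH2:9]CC#N`

At the sulfur S8 of `C[S@@+:8]([CH2-:5])[CH2:7][CH2:9]CC#N>>C[S:8][CH3:5].N#CC[CH:9]=[CH2:7]` stand three carbon groups: a methyl group, the methylene C5 with its formal negative charge, and the methylene C7; S8 itself carries the formal positive charge and is drawn as a stereocentre. As drawn, from left to right, this step is an alpha',beta elimination of a free sulfonium ylide over five centres, the ylide carbon taking the beta hydrogen, giving an alkene and a sulfide. Next to C7 lies the methylene C9, which bears H9 and a cyanomethyl group. The reactant `[CH2-:5][S@+:8](C)[CH2:7][CH2:9]CC#N` is a net neutral ylide, and S8 and C7 stand between C5 and C9. The bond H9-C9 breaks, the new bond H9-C5 forms, the bond C7-S8 breaks, and C9-C7 rises to a double bond. At the saddle point the reacting atoms H9, C5, S8, C7 and C9 form a ring of five atoms. C5 is now a methyl group on the neutral sulfur of `CSC`, and C7 and C9 are the alkene carbons of `C=CCC#N`. Electronic energies in the gas phase, barriers from the reactant at its lowest located minimum; both levels on geometries from B3LYP-D3(BJ)/def2-SVP. The barrier of this step: 9.4 kcal/mol at B3LYP/def2-SVP; 8.2 kcal/mol at B3LYP-D3(BJ)/def2-SVP; the move, -1.2 kcal/mol. Computed alike, 62 steps of its class show a median move of +0.2 kcal/mol; the middle eight tenths reach from -0.9 kcal/mol to +0.8 kcal/mol: this step lies under the lower end of that span. The class's median move is small, +0.2 kcal/mol, so it is the allowance that counts; the class's median added to the barrier at B3LYP/def2-SVP estimates the barrier at B3LYP-D3(BJ)/def2-SVP for a next step computed alike, 1.1 kcal/mol being the allowance: eight of ten or more of the steps counted came within the allowance. With no median added, this step's two barriers, 9.4 kcal/mol and 8.2 kcal/mol, are 1.2 kcal/mol apart; the sum with the median is 9.6 kcal/mol, 1.4 kcal/mol the distance left: outside the allowance; for this one step adding the median widens the miss. This step belongs to the 62 steps counted. This step's barrier is better taken from ωB97M-V/def2-TZVP, which on the same geometries gives 18.1 kcal/mol.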